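`C[C@:7](N)([CH2:1]O)[CH2:6][O:4]N`

How far apart do the two kinds of energy put the barrier of this step, and what margin should I keep on a further step of its class?

Start with what the drawing puts around the reacting atoms: a methyl group and an amino group on C7, a hydroxyl group on C1, and an amino group on O4, as in `C[C@:7](N)([CH2:1]O)[CH2:6][O:4]N>>C[C@@:7](N)([O:4]N)[CH2:6][CH2:1]O`. A class here gathers steps in which the same bonds change; in this step a carbon-carbon bond forms, a carbon-oxygen bond forms, a carbon-carbon bond breaks and a carbon-oxygen bond breaks; its fellow members are steps that start from one molecule, from two public data sets, recomputed here. The class takes in which changing bonds share an atom and leaves out all else in a structure; in size the members go up to 10 non-hydrogen atoms.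

The reactant is an open chain branched at C7, a carbon that bears no hydrogen. Two methylene carbons are bonded to C7, namely C1 and C6, and C6 carries O4, so C1 and O4 sit on adjacent carbons. C7-C1 breaks and C6-O4 breaks; C6-C1 forms and C7-O4 forms. At the saddle point, C1, C6, C7 and O4 make up a ring of four atoms. The product is again an open chain: C7 now bears O4 with its amino group, and C6 now bears C1, which makes a two-carbon arm ending in the hydroxyl group.

Measured from the minimum at the reactant end of the path, the two barriers share one level, B3LYP-D3(BJ)/def2-SVP in the gas phase, which also gave geometries and harmonic frequencies; in this class one molecule passes through the saddle point. No vibration is ever at rest; what all of them keep at absolute zero is the zero-point energy, and its change enters the barrier. This step's barrier: 77.1 kcal/mol in electronic energy, 72.8 kcal/mol with zero-point energy; the correction is -4.3 kcal/mol. Among 92 steps of this class the correction runs from -5.2 kcal/mol to -3.1 kcal/mol in four cases of five, with -4.3 kcal/mol as its median; the step told here lies inside that range. The rule to carry over: electronic barrier less 4.3 kcal/mol gives the barrier with zero-point energy, within 1.2 kcal/mol for at least four in five counted steps. On this step the rule predicts 72.8 kcal/mol, the calculation finds 72.8 kcal/mol, 0.0 kcal/mol away, inside the margin.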